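Two bonds have to be made in `F[C:5]([CH:2]=[CH2:4])=[CH2:6].CC[CH:9]=[S:3]>>CC[C@H:9]1[CH2:6][C:5](F)=[CH:2][CH2:4][S:3]1`: C6-C9 and C4-S3, and no bond is lost outright.

The step drawn here, read from left to right, is a hetero-Diels-Alder reaction of a diene with a thiocarbonyl compound.

The diene, `[CH2:4]=[CH:2][C:5](=[CH2:6])F`, is a chain of four carbons, C6, C5, C2 and C4, with double bonds C6-C5 and C2-C4 and a fluorine atom on the inner carbon C5. Its termini, C6 and C4, are methylene ends. The partner, `CC[CH:9]=[S:3]`, has C9 double-bonded to S3, and C9 bears one hydrogen and an ethyl group. In the step, C6-C5, C2-C4 and C9-S3 each drop to a single bond, and C5-C2 rises to a double bond. New in the product, `CC[C@H:9]1[CH2:6][C:5](F)=[CH:2][CH2:4][S:3]1`, is a six-membered ring holding one sulfur atom: S3 now bears C9 and C4, and C9 is a stereocentre carrying S3, C6, ethyl and hydrogen.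

The geometries come from B3LYP-D3(BJ)/def2-SVP; the barriers, electronic energies in the gas phase, count from the separated molecules. 3.5 kcal/mol at B3LYP-D3(BJ)/def2-SVP, 6.6 kcal/mol at B3LYP-D3(BJ)/def2-TZVP: this step's barrier moves by +3.1 kcal/mol between the two. Over 148 steps of the class, computed alike, that change has a median of +3.6 kcal/mol; its middle eight tenths run from +2.6 kcal/mol to +4.5 kcal/mol: this step lies inside that span. With the median of the class added, the barrier at B3LYP-D3(BJ)/def2-SVP met the one at B3LYP-D3(BJ)/def2-TZVP within 1.0 kcal/mol in eight of ten or more of the counted steps; the same sum and allowance serve for a next step computed alike. The bare distance between this step's two barriers is 3.1 kcal/mol; after the median is added the sum, 7.1 kcal/mol, stands 0.5 kcal/mol away, within the allowance. This step is not among the 148 steps counted.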